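`C1CC1[C:4]#[N+:3][O-:7].CC/[CH:6]=[CH:2]/C=O>>CC[C@H:6]1[O:7][N:3]=[C:4](C2CC2)[C@@H:2]1C=O`

`C1CC1[C:4]#[N+:3][O-:7].CO/[CH:6]=[CH:2]/C=O>>CO[C@H:6]1[O:7][N:3]=[C:4](C2CC2)[C@@H:2]1C=O`

Each of the two reactions drawn here, read from left to right, is a 1,3-dipolar cycloaddition of a nitrile oxide to an alkene.

Common to both: the nitrile oxide is the identical molecule, a cyclopropyl ring on C4, C4 triple-bonded to N3, and N3 carrying the positive charge and bonded to O7, which carries the negative one. The alkene partner also shares its core, the double bond C2-C6 with an aldehyde group on C2, and that aldehyde group stands trans to the substituent on C6. Two bonds form, in the same way in both reactions: C4-C2 and O7-C6. Nothing is drawn as breaking. C2-C6 drops to a single bond, and C4-N3 goes from triple to double as drawn. The one group that differs sits on C6: the ethyl member has an ethyl group there, and the methoxy member has a methoxy group, bonded to C6 through its oxygen. C6 is one end of the new bond to O7, so the changed group stands directly on an atom that gains a bond. Each product is a five-membered ring of C6, O7, N3, C4 and C2, with the cyclopropyl ring still on C4, the aldehyde group on C2 and the changed group on C6. C2 and C6 are stereocentres as drawn.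

Two barriers that lie 1.0 kcal/mol or less apart count as too close to call; electronic energy and the level B3LYP-D3(BJ)/def2-SVP hold for every barrier here; a barrier means, for both members, the height above the separated molecules; both media are asked on one set of geometries, optimised in the gas phase.

The ethyl member's barrier stands at 5.3 kcal/mol and the methoxy member's at 6.2 kcal/mol in the gas phase; with 0.9 kcal/mol between the two, the barriers are too close to call.

For the ethyl member the barrier in a conductor-like polarizable continuum model of acetonitrile is 8.5 kcal/mol, for the methoxy member it is 9.7 kcal/mol; the ethyl member's is the lower by 1.2 kcal/mol.

The barriers move by +3.2 kcal/mol for the ethyl member and by +3.5 kcal/mol for the methoxy member between the gas phase and the conductor-like model of acetonitrile; the methoxy member's barrier less the ethyl member's makes a gap of +0.9 kcal/mol before the change and of +1.2 kcal/mol after, a move of 0.3 kcal/mol.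

Over 781 counted pairs, made of 884 reactions of this class, the same change of medium moves a barrier by 1.6 kcal/mol in the median and a pair's gap by 0.3 kcal/mol, sizes without sign; eight of ten gaps move by 0.7 kcal/mol or less; 445 of the pairs have a gap that is called in the gas phase: in the conductor-like model of acetonitrile the order is kept in 388 of these, turned round in 1 and too close to call in 56; this pair is among those counted.

If a further pair of this class is in question, carry the gap over from the gas phase to the conductor-like model of acetonitrile unchanged and allow 0.7 kcal/mol, which covers eight cases of ten; the barriers themselves move at least twice as far: 1.6 kcal/mol in the median against 0.3 kcal/mol; none of these numbers says how accurate the continuum model is.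

This pair's own move of the gap, 0.3 kcal/mol, lies within the 0.7 kcal/mol of eight in ten; and an order that cannot be called in the gas phase is called in the conductor-like model of acetonitrile: the lower barrier is the ethyl member's.

How often such an estimate holds was counted on some computed cases of the class; for further cases it may hold less often.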